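`CCOC(=O)C[N+:7]([B-:5](F)(F)[CH2:9][CH:1]=[CH2:4])=[CH2:8]`

The bonds to account for are C4-C8, which has to form, and C9-B5, which has to break, in `CCOC(=O)C[N+:7]([B-:5](F)(F)[CH2:9][CH:1]=[CH2:4])=[CH2:8]>>CCOC(=O)C[N:7]([B:5](F)F)[CH2:8][CH2:4][CH:1]=[CH2:9]`. What else has to change? Read the two sides atom by atom. On the left, B5 bears two fluorines, N7 and the methylene end C9. C9 is joined to C1, and C1 carries a double bond to C4. N7 bears the carbon chain of the ester group and a double bond to C8, and the drawing puts a formal plus charge on N7 and a formal minus charge on B5. On the right, those formal charges are gone. B5 stays on N7 with its two fluorines, C1-C9 rises to a double bond, C4-C1 drops to a single bond and N7-C8 drops to a single bond. As drawn, from left to right, this step is a transfer of the allyl group from boron to the imine carbon within the adduct of an allylborane with an imine, over a ring of six, giving an aminoborane.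

What has to be known about the structures behind any number? Where they come from: the saddle point and the minima on both sides were optimised at B3LYP-D3(BJ)/def2-SVP in gas phase. At the saddle point the reacting atoms form a ring of six atoms, a boat. Every other level in this text is a single point on those structures. Two questions stay open. How high is the barrier at each level? How far does the reaction energy differ from level to level?

One convention has to be fixed: unless something else is named, an energy here is an electronic energy at B3LYP-D3(BJ)/def2-SVP in the gas phase and a barrier is counted from the reactant at its lowest located minimum. A sceptic asks for the differences ahead of the values. The first single point changes both functional and basis set. From B3LYP-D3(BJ)/def2-SVP to M06-2X/6-311+G(d,p)//B3LYP-D3(BJ)/def2-SVP the barrier, counted from the reactant at its lowest located minimum, rises by 2.1 kcal/mol; both barriers are in electronic energy in the gas phase. The second changes both as well. From B3LYP-D3(BJ)/def2-SVP to PBE0-D3(BJ)/def2-TZVP//B3LYP-D3(BJ)/def2-SVP the barrier, counted from the reactant at its lowest located minimum, moves by 1.0 kcal/mol: the two values count as about the same; both barriers are in electronic energy in the gas phase. Two levels remain, with one functional and two basis sets. From B3LYP-D3(BJ)/def2-SVP to ωB97X-D/def2-SVP//B3LYP-D3(BJ)/def2-SVP the barrier, counted from the reactant at its lowest located minimum, rises by 2.5 kcal/mol; both barriers are in electronic energy in the gas phase. Its basis set changes for the last single point. From B3LYP-D3(BJ)/def2-SVP to ωB97X-D/def2-TZVP//B3LYP-D3(BJ)/def2-SVP the barrier, counted from the reactant at its lowest located minimum, rises by 3.2 kcal/mol; both barriers are in electronic energy in the gas phase.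

With the differences in hand, what are the barriers themselves? Level after level on the same structures (the saddle point and the minima on both sides, from B3LYP-D3(BJ)/def2-SVP), the barrier in electronic energy above the reactant at its lowest located minimum in the gas phase reads 10.4 kcal/mol at B3LYP-D3(BJ)/def2-SVP, 11.5 kcal/mol at B3LYP-D3(BJ)/def2-TZVP, 12.5 kcal/mol at M06-2X/6-311+G(d,p), 9.4 kcal/mol at PBE0-D3(BJ)/def2-TZVP, 12.9 kcal/mol at ωB97X-D/def2-SVP and 13.6 kcal/mol at ωB97X-D/def2-TZVP.

Now the far end of the path: how much energy separates reactant from product? The readings open with a -27.5 kcal/mol reaction energy at B3LYP-D3(BJ)/def2-SVP in the gas phase, in electronic energy, between the reactant and the product, each at its lowest located minimum, then a -26.7 kcal/mol reaction energy at B3LYP-D3(BJ)/def2-TZVP//B3LYP-D3(BJ)/def2-SVP in the gas phase, in electronic energy, between the reactant and the product, each at its lowest located minimum. Next stands a -28.4 kcal/mol reaction energy at M06-2X/6-311+G(d,p)//B3LYP-D3(BJ)/def2-SVP in the gas phase, in electronic energy, between the reactant and the product, each at its lowest located minimum. Then comes a -28.3 kcal/mol reaction energy at PBE0-D3(BJ)/def2-TZVP//B3LYP-D3(BJ)/def2-SVP in the gas phase, in electronic energy, between the reactant and the product, each at its lowest located minimum. The final two readings are a -30.0 kcal/mol reaction energy at ωB97X-D/def2-SVP//B3LYP-D3(BJ)/def2-SVP in the gas phase, in electronic energy, between the reactant and the product, each at its lowest located minimum and a -29.5 kcal/mol reaction energy at ωB97X-D/def2-TZVP//B3LYP-D3(BJ)/def2-SVP in the gas phase, in electronic energy, between the reactant and the product, each at its lowest located minimum.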